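Two bonds have to be made in `C/[N:7]=[N+:2](\C)[N-:1]c1ccc(F)cc1.[CH:6]#[CH:8]>>C[N:7]1[N:2](C)[N:1](c2ccc(F)cc2)[CH:8]=[CH:6]1`: N7-C6 and N1-C8. The step drawn here, read from left to right, is a 1,3-dipolar cycloaddition of an azimine to an alkyne. Every atom of both molecules is still present in the product, and the other changes lie in the bonds between them. N7-N2, a double bond in the azimine, drops to a single bond. C6-C8, the triple bond of the alkyne, drops to a double bond.

The azimine is an open chain of three nitrogens, N7, N2 and N1, with N2 in the middle. N7 carries a methyl group and is double-bonded to N2. N2 carries a second methyl group and the formal positive charge. N1 carries the formal negative charge and a phenyl ring with a fluorine para to N1. The molecule as a whole is neutral. N2-N1 is drawn as a single bond on both sides of the arrow.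

The alkyne is plain ethyne: C6 and C8 each bear one hydrogen, and the triple bond joins them. The two ends of the nitrogen chain bear different groups, a methyl group on N7 and the fluorophenyl ring on N1, while the two ends of the alkyne bear the same atom. The labels tell us that C6 is the carbon bonded to N7 and C8 the carbon bonded to N1.

The product is neutral and has a new ring of five members, three nitrogens and two carbons. Each nitrogen now has three single bonds, and C6 and C8 each bear a hydrogen and share the ring's double bond.

The geometries come from B3LYP-D3(BJ)/def2-SVP; the barriers, electronic energies in the gas phase, count from the separated molecules. At M06-2X/def2-TZVP this step's barrier is 17.4 kcal/mol, at ωB97M-V/def2-TZVP 16.6 kcal/mol: a move by -0.8 kcal/mol. Eight of ten of the 255 steps of its class computed alike show a move between -1.7 kcal/mol and -0.2 kcal/mol, with a median of -0.9 kcal/mol: this step lies inside that span. The barrier at M06-2X/def2-TZVP with the class's median added came within 0.8 kcal/mol of the barrier at ωB97M-V/def2-TZVP in eight of ten or more of these steps: allow for as much on a next step of the class. This step's own sum, 16.5 kcal/mol, misses its barrier at ωB97M-V/def2-TZVP by 0.1 kcal/mol: within the allowance.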